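What did the forecaster think first on seeing `FC(F)[CH2:1][OH:5].FC(F)[C:2](c1ccco1)=[O:7]>>FC(F)[CH:1]=[O:5].FC(F)[C@@H:2](c1ccco1)[OH:7]`? The forecaster pictured the two hydrogens moving through one cyclic arrangement between the two molecules. The step drawn here, read from left to right, is an uncatalysed transfer of two hydrogens from an alcohol to a carbonyl group. Partner A is `[OH:5][CH2:1]C(F)F`, which bears C1, H1, O5 and H5, and partner B is `[O:7]=[C:2](c1ccco1)C(F)F`, which bears C2 and O7. Now read the drawing with me. H1-C1 and O5-H5 break, H1-C2 and H5-O7 form, C1-O5 rises to a double bond and C2-O7 drops to a single bond. C1 carries a difluoromethyl group, and C2 carries a difluoromethyl group and a furan ring.

You would ask next what those groups might do to the energy of the crossing. The forecaster reasoned that the difluoromethyl group on C2 should make that carbon more electrophilic. The forecaster reasoned that the furan ring should stabilise the ketone and resist the loss of its conjugation. The forecaster thought that the difluoromethyl group on C1 should make hydride release harder. The forecaster judged the change from a ketone and an alcohol to an aldehyde and an alcohol to be uphill. What else would stand in the way? The forecaster argued that two closed-shell molecules would have to come close together with charge separation and with no metal or acid to polarise the carbonyl. The forecaster concluded from these points what the barrier should be.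

And the geometry at the top? The forecaster pictured H1 roughly midway between C1 and C2. The forecaster inferred a length for H1-C2 from that picture. The forecaster thought that the proton transfer between the oxygens should trail slightly, and it guessed a stretched length for O5-H5. The forecaster judged from the balanced position of H1 and the uphill energy balance that the transition state should be central.

Now leave the forecaster and turn to the calculation. One convention before you meet any energy: unless the sentence names something else, read every energy as electronic energy at ωB97M-V/def2-TZVP on geometries from B3LYP-D3(BJ)/def2-SVP in the gas phase and every barrier as measured from the separated molecules. Between the two sides of the step, the calculation finds a 7.3 kcal/mol reaction energy between the separate, relaxed molecules of the two sides, in electronic energy at ωB97M-V/def2-TZVP//B3LYP-D3(BJ)/def2-SVP in the gas phase.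

How high is the climb between those two sides? One set of structures, the saddle point and the minima on both sides as optimised at B3LYP-D3(BJ)/def2-SVP, gives a barrier in electronic energy above the separated molecules in the gas phase of 24.4 kcal/mol at B3LYP-D3(BJ)/def2-SVP, 28.1 kcal/mol at B3LYP-D3(BJ)/6-31G(d), 34.2 kcal/mol at M06-2X/6-311+G(d,p), 28.1 kcal/mol at ωB97X-D/def2-SVP and 34.8 kcal/mol at ωB97M-V/def2-TZVP. The blind forecast of 35.0 kcal/mol for the barrier in electronic energy above the separated molecules at ωB97M-V/def2-TZVP//B3LYP-D3(BJ)/def2-SVP in the gas phase proved 0.2 kcal/mol too high, which counts as a hit.

How is such a barrier made up? Split it at the transition state: the 61.9 kcal/mol of electronic energy to distort partner A, the 16.0 kcal/mol of electronic energy to distort partner B and the electronic interaction energy of -53.5 kcal/mol between them add up to the barrier of 24.4 kcal/mol in electronic energy above the separated molecules at B3LYP-D3(BJ)/def2-SVP in the gas phase. The electronic distortion energy of partner B at B3LYP-D3(BJ)/def2-SVP in the gas phase, 16.0 kcal/mol, is smaller than that of partner A, 61.9 kcal/mol. Which pairing of frontier orbitals should you look at? The gap from the HOMO of partner A to the LUMO of partner B at B3LYP-D3(BJ)/def2-SVP, 5.7 eV, is smaller than the gap from the HOMO of partner B to the LUMO of partner A at B3LYP-D3(BJ)/def2-SVP, 8.5 eV.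

Now go to the structure itself. The saddle point has a single imaginary frequency of 1265i cm-1, and the path runs in one stage. Begin at the carbon that receives H1, where the optimised structure has H1-C2 at 1.37 Å at the transition state. The forecast of 1.40 Å for H1-C2 proved 0.03 Å too long, which counts as a hit. On the other side of H1, the path takes you from H1-C1 at 1.11 Å at the reactant end of the path to H1-C1 at 1.33 Å at the transition state.

What about the oxygens? Look at the atom that gives up H5, where the path runs from O5-H5 at 0.98 Å at the reactant end of the path to O5-H5 at 1.29 Å at the transition state. The forecast of 1.15 Å for O5-H5 proved 0.14 Å too short. At the receiving oxygen you find H5-O7 at 1.12 Å, on the way to H5-O7 at 0.97 Å at the product end of the path.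

One more definition is needed for the last question: by bond order is meant the Wiberg bond order in the IAO basis, by charge the IAO charge, at B3LYP-D3(BJ)/def2-SVP. How far has each bond come at the top of the climb? On the carbon side, H1-C2 stands at 47% of its change in bond order at the transition state, and H1-C1 stands at 49% of its change in bond order. At the transition state, H1-C1 and H1-C2 are about equally far along. On the oxygen side, H5-O7 stands at 61% of its change in bond order at the transition state, and O5-H5 stands at 60% of its change in bond order. H5-O7 and O5-H5 are about equally far along at the transition state. The forecaster's guess that the proton transfer would trail slightly does not hold: by bond order it is ahead of the hydride transfer. Over the whole set, the four forming and breaking bonds have made 54% of their change in bond order on average at the transition state. The step has a synchronicity of 0.92 at the transition state. The blind forecast that the transition state would be central holds: the saddle point is central.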